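Let us begin with what the forecaster could see: the structures, the bonds that change, the level, the medium and the question asked. And what stayed hidden? Every number of the calculation. You have the same drawing in front of you: `CS[C@H]1[C@H](C)[C@@H:1]2[CH:9]=[CH:3][C@H:4]1[C:5](=O)[O:8]2>>O=[C:5]=[O:8].CS[C@H]1[C@H](C)[CH:1]=[CH:9][CH:3]=[CH:4]1`

As drawn, from left to right, this step is a retro-Diels-Alder loss of carbon dioxide from the bicyclic adduct of a 2-pyrone and an alkene.

Read the drawing with me. The reactant has a six-membered carbon ring bearing a methylthio group and a methyl group, and a bridge of one carbonyl carbon and one oxygen spans that ring. Two bonds break, C4-C5 and C1-O8. On the drawn product side, C9-C1 and C4-C3 rise to double bonds, C3-C9 drops to a single bond, and O8-C5 rises to a double bond.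

What would you guess from that alone? The forecaster reasoned that an extrusion of this sort would need heating, and it guessed a barrier on that ground. Stretching C4-C5 should let the carbonyl carbon relax toward linearity and let electron density shift into the forming pi system, so the forecaster expected that bond to be the more advanced one. The forecaster reasoned that C1-O8 would lag somewhat because it was polar and shorter to begin with. It guessed a length for each of these two bonds at the transition state. And the look of that transition state? The forecaster pictured substantial bond breaking with the carbon dioxide fragment still bent and the diene not yet planar, so it expected a central transition state.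

Now to the calculation, and first to the height of the climb. Here the level is B3LYP-D3(BJ)/def2-TZVP//B3LYP-D3(BJ)/def2-SVP in the gas phase, energies are told in free energy (harmonic, 1 M) and a barrier is measured from the reactant at its lowest located minimum, save where something else is named. The computed step has a 26.7 kcal/mol barrier above the reactant at its lowest located minimum, in free energy (harmonic, 1 M) at B3LYP-D3(BJ)/def2-TZVP//B3LYP-D3(BJ)/def2-SVP in the gas phase. The blind forecast of 32.0 kcal/mol for the barrier in free energy (harmonic, 1 M) above the reactant at its lowest located minimum at B3LYP-D3(BJ)/def2-TZVP//B3LYP-D3(BJ)/def2-SVP in the gas phase proved 5.3 kcal/mol too high. The step as a whole comes with a reaction energy that comes to -24.6 kcal/mol between the separate, relaxed molecules of the two sides, in free energy (harmonic, 1 M) at B3LYP-D3(BJ)/def2-TZVP//B3LYP-D3(BJ)/def2-SVP in the gas phase.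

What does the saddle point itself look like? The optimised structure has a single imaginary frequency of 496i cm-1, and the path has a single stage.

Take the carbon-carbon bond. The path carries you from C4-C5 at 1.53 Å at the reactant end of the path to C4-C5 at 1.77 Å at the transition state. The forecast of 2.25 Å for C4-C5 proved 0.48 Å too long.

Next, the carbon-oxygen bond, which runs from C1-O8 at 1.45 Å at the reactant end of the path to C1-O8 at 2.21 Å at the transition state. The forecast of 2.05 Å for C1-O8 proved 0.16 Å too short.

The charges are IAO charges and the bond orders are of Wiberg's kind, in the IAO basis, at B3LYP-D3(BJ)/def2-SVP. How far has each breaking bond come? C4-C5 stands at 36% of its change in bond order at the transition state, and C1-O8 stands at 71% of its change in bond order. In terms of raw values, the bond order of C4-C5 at the transition state, 0.60, is larger than that of C1-O8, 0.26. At the transition state, C4-C5 is less advanced than C1-O8, and along the path C1-O8 changes before C4-C5. The blind forecast that C4-C5 would lead and C1-O8 would lag does not hold. What about the motion across the saddle? Of the stretching of the two breaking bonds in the imaginary mode, C4-C5 makes up 63%. Around the ring, the same structure carries a C4-C3 bond order of 1.26 at the transition state, a C9-C1 bond order of 1.44 and a C3-C9 bond order of 1.45, and the bridge has an O8-C5 bond order of 1.52. The two breaking bonds give a synchronicity of 0.68 at the transition state. On average the two breaking bonds stand at 54% of their change in bond order at the transition state. The blind forecast that the transition state would be central holds: this is a central transition state. On the same geometries the more reliable ωB97M-V/def2-TZVP puts this step's barrier 9.2 kcal/mol higher than B3LYP-D3(BJ)/def2-TZVP does. ωB97M-V/def2-TZVP also gives this step a reaction energy of -16.1 kcal/mol in free energy.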